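`CC(C)/[CH:7]=[S+:5]/[O-:2].Brc1ccc([C:9]#[CH:1])cc1>>CC(C)[C@H:7]1[S:5][O:2][C:9](c2ccc(Br)cc2)=[CH:1]1`

`CC(C)/[CH:7]=[S+:5]/[O-:2].c1ccc([C:9]#[CH:1])nc1>>CC(C)[C@H:7]1[S:5][O:2][C:9](c2ccccn2)=[CH:1]1`

Taken from left to right as drawn, the one reaction is a 1,3-dipolar cycloaddition of a sulfine (a thiocarbonyl oxide) to an alkyne and so is the other.

Both the 4-bromophenyl member and the 2-pyridyl member start from the same sulfine: an isopropyl group on C7, C7 double-bonded to S5, and S5 joined to O2, with a formal plus charge on S5 and a formal minus charge on O2. The partner on the left-hand side of each reaction is a terminal alkyne, in which C1 carries a hydrogen, C9 carries an aromatic ring, and C1-C9 is a triple bond. The right-hand side of each reaction is one neutral molecule with a five-membered ring, running C7, S5, O2, C9, C1 and back to C7. Two bonds stand on the right-hand side that the left-hand side lacks: C7-C1 forms, and O2-C9 forms. The double bond between C7 and S5 is gone: C7-S5 drops to a single bond. The triple bond is gone as well: C1-C9 is a double bond in the ring. The formal charges on S5 and O2 are also gone.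

The one group that is changed is the aromatic ring on C9. In the 4-bromophenyl member it is a benzene ring with bromine para to C9. In the 2-pyridyl member it is a pyridine ring joined to C9 through the carbon next to the ring nitrogen. On both sides of each reaction this group sits directly on C9, an atom whose bonds change: on the left-hand side as the substituent of the alkyne carbon, on the right-hand side as the substituent of the ring carbon bonded to O2.

In the solvent model no structure is relaxed again: reactants and products stand as optimised in the gas phase; only the medium changes; the reaction energies stay electronic and at B3LYP-D3(BJ)/def2-SVP; both reaction energies are defined alike: the difference between the separate, relaxed molecules of the two sides, with the left-hand side subtracted; lower means more negative or less positive, and a lower member is named only where the two differ by more than 1.0 kcal/mol.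

In the gas phase the reaction energy of the 4-bromophenyl member is -67.2 kcal/mol and that of the 2-pyridyl member -70.8 kcal/mol: the 2-pyridyl member is lower in reaction energy by 3.6 kcal/mol.

In a conductor-like polarizable continuum model of acetonitrile the 4-bromophenyl member shows a reaction energy of -62.3 kcal/mol, the 2-pyridyl member one of -64.4 kcal/mol, so that the 2-pyridyl member lies 2.1 kcal/mol lower.

Subtracting the 4-bromophenyl member's reaction energy from the 2-pyridyl member's gives the energy of a formal exchange: the 2-pyridyl member's reaction forwards, the 4-bromophenyl member's backwards.

As the medium changes, the 4-bromophenyl member's reaction energy shifts by +4.9 kcal/mol, the 2-pyridyl member's by +6.4 kcal/mol: the difference goes from -3.6 kcal/mol to -2.1 kcal/mol, a change of 1.5 kcal/mol.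

From 461 reactions of this class 566 pairs were formed and counted: signs aside, the median is 4.7 kcal/mol for a reaction energy's shift and 0.5 kcal/mol for a difference's change, and 1.0 kcal/mol bounds the change in eight pairs out of ten; a lower member can be named in the gas phase in 435 pairs: in the conductor-like model of acetonitrile the same member is lower in 411, the other in 1, and the call is too close in 23; that count includes this pair.

If a further pair from the class is to be judged, estimate the difference in the conductor-like model of acetonitrile by the one in the gas phase; eight times out of ten the two lie within 1.0 kcal/mol; the ranking is kept in 411 of 435 ranked pairs; one reaction energy alone shifts by 4.7 kcal/mol in the median, at least double the 0.5 kcal/mol of a difference; the counts compare one setting with the other and give no verdict on the continuum model.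

For this pair the rule is off by 1.5 kcal/mol, a miss outside the 1.0 kcal/mol that covers eight pairs in ten; and the 2-pyridyl member keeps the lower reaction energy from the gas phase to the conductor-like model of acetonitrile.

How often such an estimate holds was counted on some computed cases of the class; for further cases it may hold less often.

Oxidised sulfur needs a larger basis than def2-SVP. On the same geometries the more reliable ωB97M-V/def2-TZVP gives gas-phase reaction energies of -54.3 kcal/mol for the 4-bromophenyl member and -57.3 kcal/mol for the 2-pyridyl member.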